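What can be said before any number is in hand? Only what the drawing shows, so begin there, with the phenoxy member: `C[C:1]1=[C:4](Oc2ccccc2)[CH2:8]C[CH2:9]1>>C[C:1]1=[CH:9]C[CH:8]=[C:4]1Oc1ccccc1.[H][H]`. The ring as drawn has five carbons. C1 carries a methyl group, C4 carries the phenoxy group, and a double bond joins C1 to C4. C8 stands next to C4 and holds H8, while C9 stands next to C1 and holds H9. A further methylene group links C8 to C9.

All eight members do the same thing. H8-C8 breaks, C9-H9 breaks and H8-H9 forms, which sends a hydrogen molecule away. C8-C4 rises to a double bond, C1-C9 rises to a double bond, and C4-C1 drops to a single bond.

What differs between the members, and where does it sit? The varied group stands on C4, one ring bond from C8. C9 lies two ring bonds from C4 by way of C1. C4 itself holds no hydrogen.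

The atom bound to C4 sorts the members into groups. In the phenoxy member it is an oxygen that carries a six-membered ring. Four members bind a carbon of a six-membered ring directly, as in the 2-pyridyl member `C[C:1]1=[C:4](c2ccccn2)[CH2:8]C[CH2:9]1`. The 2-pyridyl group has its nitrogen beside the carbon bound to C4, and the 3-pyridyl group has one carbon between the two. The 4-pyridyl group has the nitrogen opposite that carbon, and the 4-methylphenyl group has a methyl group in that opposite place. The cyclopentyl and isopropyl groups bind a saturated carbon that bears two further carbons. In `C[C:1]1=[C:4](C(F)F)[CH2:8]C[CH2:9]1` the carbon on C4 bears two fluorines.

What might one guess from these drawings alone? The forecaster reasoned that whatever stabilised the developing double bond at C4 and C8 would lower the barrier. The forecaster expected directly attached rings to do this best. It judged that the 2-pyridyl group would lie coplanar most easily and would come lowest. The forecaster thought that the 4-pyridyl and then the 3-pyridyl group would accept some density from the forming diene. It reasoned that the 4-methylphenyl group would lack such an acceptor and would stand highest among the rings. The phenoxy group should help through its oxygen alone and would sit in the middle. The forecaster expected the alkyl groups to follow, with the cyclopentyl group just below the isopropyl group. The difluoromethyl group was thought to work against the transition state by its inductive pull and should come highest.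

What has to be known now is how high the saddle point stands for each group. What follows is electronic energy at ωB97M-V/def2-TZVP on geometries from B3LYP-D3(BJ)/def2-SVP in the gas phase, with each barrier counted from the minimum at the reactant end of the path, wherever nothing else is named. The blind forecast that the barriers would rise in the order the 2-pyridyl member, the 4-pyridyl member, the 3-pyridyl member, the 4-methylphenyl member, the phenoxy member, the cyclopentyl member, the isopropyl member and the difluoromethyl member does not hold: in rising order of the barrier in electronic energy above the minimum at the reactant end of the path at ωB97M-V/def2-TZVP//B3LYP-D3(BJ)/def2-SVP in the gas phase: the 4-methylphenyl member, 64.5 kcal/mol, and the 2-pyridyl member, 64.6 kcal/mol, and the 3-pyridyl member, 64.7 kcal/mol, and the isopropyl member, 64.9 kcal/mol, and the 4-pyridyl member, 65.2 kcal/mol, and the cyclopentyl member, 65.2 kcal/mol, about the same; the difluoromethyl member, 66.3 kcal/mol, and the phenoxy member, 66.4 kcal/mol, about the same.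

How much room is there for the group to act at all? Across the eight members the calculation has a range of 1.9 kcal/mol between the lowest and the highest value of the barrier in electronic energy above the minimum at the reactant end of the path at ωB97M-V/def2-TZVP//B3LYP-D3(BJ)/def2-SVP in the gas phase in the series. Does that spread stay put under a second method? The geometry method brings a range of 1.5 kcal/mol between the lowest and the highest value of the barrier in electronic energy above the minimum at the reactant end of the path at B3LYP-D3(BJ)/def2-SVP in the gas phase in the series.

Could the overall change be the quantity that moves from group to group? Every product has double bonds at C1-C9 and C4-C8. Now the reaction energies. In rising order of the reaction energy in electronic energy between the minima at the two ends of the path at ωB97M-V/def2-TZVP//B3LYP-D3(BJ)/def2-SVP in the gas phase: the isopropyl member, 30.9 kcal/mol, and the cyclopentyl member, 31.0 kcal/mol, and the 2-pyridyl member, 31.6 kcal/mol, and the 3-pyridyl member, 31.8 kcal/mol, and the 4-methylphenyl member, 31.8 kcal/mol, and the 4-pyridyl member, 31.8 kcal/mol, and the phenoxy member, 31.8 kcal/mol, about the same; the difluoromethyl member, 33.0 kcal/mol.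

Next, what does the saddle point itself look like? By bond order is meant the Wiberg bond order in the IAO basis, by charge the IAO charge, at B3LYP-D3(BJ)/def2-SVP. The transition state is central in all eight members. Take the phenoxy member. H8-H9 has made 49% of its change in bond order at the transition state of the phenoxy member, H8-C8 has made 58% of its change in bond order, and C9-H9 has made 58% of its change in bond order. C9-H9 and H8-C8 are about equally far along at the transition state of the phenoxy member.

Does a saturated carbon on C4 alter that picture? For the isopropyl group, H8-H9 has made 48% of its change in bond order at the transition state of the isopropyl member, H8-C8 has made 57% of its change in bond order, and C9-H9 has made 57% of its change in bond order. C9-H9 and H8-C8 are about equally far along at the transition state of the isopropyl member.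

And how close are the two departing hydrogens? The optimised phenoxy structure has an H8-H9 distance of 0.99 Å at the transition state of the phenoxy member, and the isopropyl structure has an H8-H9 distance of 1.00 Å at the transition state of the isopropyl member.

One quantity remains, at the ring carbon bonded to the varied position. What charge does C8 carry from member to member? In rising order of the charge on C8 at the transition state: the phenoxy member, -0.20 e; the cyclopentyl member, -0.17 e, and the isopropyl member, -0.17 e, and the 2-pyridyl member, -0.16 e, and the 3-pyridyl member, -0.16 e, and the 4-methylphenyl member, -0.16 e, and the 4-pyridyl member, -0.15 e, and the difluoromethyl member, -0.15 e, about the same.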